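`CC[C:6]1=[C:4](C)[C@H:5]2[N:10]=[N:2][C@:11]1(C)[N:8]=[N:3]2`

Which bonds, C11-N8 and N3-C5 among them, have to be made and broken in `CC[C:6]1=[C:4](C)[C@H:5]2[N:10]=[N:2][C@:11]1(C)[N:8]=[N:3]2>>CC[c:6]1[c:11](C)[n:2][n:10][cH:5][c:4]1C.[N:3]#[N:8]`?

The step drawn here, read from left to right, is a retro-Diels-Alder loss of dinitrogen from the bicyclic adduct of an azine and an alkyne.

C11-N8 and N3-C5 break, and these two are the bonds that are gone. No pair of atoms that stands apart in the reactant is joined in the products: every bond of the products is already present in the reactant.

What is the reactant? The reactant `CC[C:6]1=[C:4](C)[C@H:5]2[N:10]=[N:2][C@:11]1(C)[N:8]=[N:3]2` is a bicyclic molecule with eight ring atoms. C5 and C11 are its bridgeheads, and three bridges of two atoms join them: C4 and C6, N10 and N2, N8 and N3, each pair double-bonded as drawn.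

What do the products look like? N8 and N3 depart as dinitrogen, `[N:3]#[N:8]`, and N8-N3 rises to a triple bond. The other product, `CC[c:6]1[c:4](C)[cH:5][n:10][n:2][c:11]1C`, is a pyridazine, a six-membered ring with two adjacent nitrogen atoms. Its ring runs C5, C4, C6, C11, N2, N10. C11-N2 and C5-N10, single as drawn in the reactant, gain double-bond character, as do C11-C6 and C5-C4. N10-N2 and C6-C4, double as drawn in the reactant, are no longer localised double bonds in the product.

What sits at the reacting atoms? C11 carries a methyl group and C5 a hydrogen; C6 carries an ethyl group and C4 a methyl group.

A reaction energy is the difference between the separate, relaxed molecules of the two sides; the energies are electronic, in the gas phase; the geometries come from B3LYP-D3(BJ)/def2-SVP and stay the same at both levels.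

For this step the calculation gives a reaction energy of -59.0 kcal/mol at B3LYP-D3(BJ)/def2-SVP and of -63.2 kcal/mol at B3LYP-D3(BJ)/def2-TZVP: a shift of -4.2 kcal/mol.

Among the 54 steps counted for this class, the shift has a median of -4.2 kcal/mol, eight of ten from -4.8 kcal/mol to -4.0 kcal/mol; this step is among those counted and lies inside that span.

Given a further step of the class, its reaction energy at B3LYP-D3(BJ)/def2-SVP less 4.2 kcal/mol stands for the one at B3LYP-D3(BJ)/def2-TZVP, usually to within 0.6 kcal/mol, as far as that span reaches from the median; such a margin covers the move from one level to the other and says nothing of the error left at the second.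

Worked on this step, -59.0 kcal/mol less 4.2 kcal/mol makes -63.2 kcal/mol: the value at B3LYP-D3(BJ)/def2-TZVP, to the tenth; the rule aside, 4.2 kcal/mol separates the value at B3LYP-D3(BJ)/def2-SVP from the value at B3LYP-D3(BJ)/def2-TZVP.

How often such an estimate holds was counted on some computed cases of the class; for further cases it may hold less often.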